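Notes to self on `Br[C:2]([CH:3]=[CH2:5])=[CH2:6].COC(=O)[C:7](F)=[CH2:8]>>COC(=O)[C@:7]1(F)[CH2:5][CH:3]=[C:2](Br)[CH2:6][CH2:8]1`. Start from the drawing. The diene `[CH2:5]=[CH:3][C:2](=[CH2:6])Br` runs C5, C3, C2, C6, with bromine on C2. The alkene partner `[CH2:8]=[C:7](F)C(=O)OC` carries fluorine and the methyl ester group on C7, while C8 is a plain methylene end. C5-C7 forms and C6-C8 forms. C3-C2 rises to a double bond. C5-C3, C2-C6 and C7-C8 each drops to a single bond. At the transition state the reacting atoms form a ring of six atoms, endo, with the ester carbonyl s-cis to the reacting C7-C8 double bond.

The forecaster reasoned that trading two pi bonds for two new single bonds should release a lot of energy. It reasoned that fluorine and ester sharing the new quaternary carbon would trim that release. For the barrier, the forecaster argued that the ester and fluorine would polarise the alkene, and that bromine on the diene would give only a weak polarity match. The forecaster concluded that the barrier should stay close to what a plain acrylate would show.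

Convention before any energy: barriers are counted from the separated molecules; unless something else is named they are given in electronic energy, in the gas phase, at ωB97M-V/def2-TZVP//B3LYP-D3(BJ)/def2-SVP. On that footing the saddle point stands as an 18.5 kcal/mol barrier in electronic energy above the separated molecules at ωB97M-V/def2-TZVP//B3LYP-D3(BJ)/def2-SVP in the gas phase. On the height of the climb, the blind forecast of 20.5 kcal/mol for the barrier in electronic energy above the separated molecules at ωB97M-V/def2-TZVP//B3LYP-D3(BJ)/def2-SVP in the gas phase lies 2.0 kcal/mol over the calculated value and counts as a hit. The ring closure itself comes with a -50.6 kcal/mol reaction energy in electronic energy between the separate, relaxed molecules of the two sides at ωB97M-V/def2-TZVP//B3LYP-D3(BJ)/def2-SVP in the gas phase. The blind forecast of -36.0 kcal/mol for the reaction energy in electronic energy between the separate, relaxed molecules of the two sides at ωB97M-V/def2-TZVP//B3LYP-D3(BJ)/def2-SVP in the gas phase lies 14.6 kcal/mol over the calculated value.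

Now the kind of energy. For the zero-point step, going from electronic energy to electronic energy with zero-point energy at B3LYP-D3(BJ)/def2-SVP in the gas phase raises the barrier, counted from the separated molecules, by 1.4 kcal/mol. For the thermal step, going from electronic energy to enthalpy at B3LYP-D3(BJ)/def2-SVP in the gas phase moves the barrier, counted from the separated molecules, by 0.9 kcal/mol, which counts as about the same. The free energy of activation is the free energy of the transition state minus that of the chosen starting point, thermal and entropy terms included. The same saddle point then appears as a 33.2 kcal/mol barrier in free energy (harmonic, 1 atm) above the separated molecules at ωB97M-V/def2-TZVP//B3LYP-D3(BJ)/def2-SVP in the gas phase. With the other treatment of soft vibrations it is a 33.9 kcal/mol barrier in free energy (low modes after Grimme, 1 atm) above the separated molecules at ωB97M-V/def2-TZVP//B3LYP-D3(BJ)/def2-SVP in the gas phase. Changing the standard state gives a 31.3 kcal/mol barrier in free energy (harmonic, 1 M) above the separated molecules at ωB97M-V/def2-TZVP//B3LYP-D3(BJ)/def2-SVP in the gas phase.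

Finally the starting point of the count. Taking the complex as zero, the calculation has a 20.9 kcal/mol barrier in electronic energy above the complex of the two partners at ωB97M-V/def2-TZVP//B3LYP-D3(BJ)/def2-SVP in the gas phase. In free energy from that zero it is a 25.6 kcal/mol barrier in free energy (harmonic, 1 atm) above the complex of the two partners at ωB97M-V/def2-TZVP//B3LYP-D3(BJ)/def2-SVP in the gas phase. At the geometry level, counted from the complex of the two partners the barrier in electronic energy at B3LYP-D3(BJ)/def2-SVP in the gas phase is 4.0 kcal/mol higher than counted from the separated molecules. Keep basis-set superposition in mind: with a double-zeta basis, partners that sit close use each other's basis functions, so the complex and the saddle point both come out a few kcal/mol too low relative to the separated molecules.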